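Which bonds have to be made and broken in the step `N#C/[CH:1]=[CH:9]/[CH:8]=[CH2:4].c1ccc([C:2](c2ccccc2)=[S:3])cc1>>N#C[C@@H:1]1[CH:9]=[CH:8][CH2:4][S:3][C:2]1(c1ccccc1)c1ccccc1`, and what separates its two sides? The step drawn here, read from left to right, is a hetero-Diels-Alder reaction of a diene with a thiocarbonyl compound. The bonds to be made are C1-C2 and C4-S3; both are absent from the reactants and present in the product. No single bond of the reactants is broken outright: what goes is one bond from each of three drawn double bonds. C1-C9 drops to a single bond, C8-C4 drops to a single bond and C2-S3 drops to a single bond, while C9-C8 rises to a double bond.

The left side holds two molecules. The diene is an open chain of four carbons, C1, C9, C8 and C4, drawn with a double bond at each end. C1 carries the cyano group and one hydrogen, with the cyano group drawn trans to the rest of the chain across the C1-C9 double bond. C4 is a methylene end with two hydrogens. The partner is the thiocarbonyl compound, in which C2 carries two phenyl rings and a double bond to S3, a terminal sulfur atom. The right side holds one molecule, a six-membered ring of five carbons and one sulfur, running C1, C9, C8, C4, S3, C2. C2 now has four non-hydrogen neighbours: its two phenyl rings, S3 and C1. C1 is a new stereocentre, drawn as one configuration.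

Everything here is at B3LYP-D3(BJ)/def2-SVP in the gas phase, the geometries and harmonic frequencies too; in this class two molecules become one; a reaction energy here is the product side's energy less the reactant side's, taken between the separate, relaxed molecules of the two sides; 298.15 K, every species an ideal gas at 1 atm; the entropy term means minus the temperature times the entropy of the product side less that of the reactant side, so lost entropy shows as a plus. In electronic energy the reaction energy is -25.6 kcal/mol, in free energy -8.0 kcal/mol: this step's correction comes to +17.6 kcal/mol. Two molecules end as one, so free motion has turned into vibration: the entropy term alone comes to +15.2 kcal/mol; the rest of the correction, +2.4 kcal/mol, is zero-point energy and thermal enthalpy. Leaving the class aside and counting all 30,148 computed steps in which two molecules become one, none larger than 28 non-hydrogen atoms, the correction has a median of +18.1 kcal/mol, and four in five lie between +16.0 kcal/mol and +19.8 kcal/mol; without a class to go by, the rule by the count of molecules gives the estimate: the electronic reaction energy plus 18.1 kcal/mol, with a margin of 2.1 kcal/mol. That count is mostly of cycloadditions, though, and a whole class of any kind can lie outside its margin, often at about 15 kcal/mol. Among 160 counted steps of this class the median correction is +17.9 kcal/mol; +16.9 kcal/mol to +18.9 kcal/mol holds four in five; this step lies inside that range. The class's rule gives a further step's reaction energy in free energy as its electronic reaction energy plus 17.9 kcal/mol, and its margin is 1.0 kcal/mol, that range's farthest reach from its median, which covers at least four in five of the counted steps; it is the correction's spread that the margin measures: how accurate the reaction energy is at this level is another matter. Worked on this step, the rule by the count of molecules gives -7.5 kcal/mol; the calculation has -8.0 kcal/mol; the two lie 0.5 kcal/mol apart, inside the count's margin of 2.1 kcal/mol. By the class's median, -25.6 kcal/mol plus 17.9 kcal/mol, the estimate for this step is -7.7 kcal/mol: a gap of 0.3 kcal/mol to the computed -8.0 kcal/mol, inside the class's margin of 1.0 kcal/mol; the nearer estimate is the class's.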